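The forecaster thought at once of a ring closure between a four-carbon diene and an alkene. I follow that line before I look at anything computed.

I start with the drawings. Partner A is `[CH2:7]=[CH:9]/[CH:8]=[CH:5]\Cl`, which bears C5, C7, C8 and C9, and partner B is `[CH2:3]=[CH:1]C(N)=O`, which bears C1 and C3. The chlorine stands on C5. The amide group stands on C1. C7 and C3 are plain methylene ends. Two new bonds are needed, C7-C3 and C5-C1, and they close a six-membered ring in `NC(=O)[C@@H]1CCC=C[C@@H]1Cl`.

Now the forecaster's argument on the two lengths. The forecaster reasoned that C3 should be the more electrophilic carbon of the alkene. It reasoned that C7 should be the open end of the diene. The contact between these two atoms was therefore expected to be the tighter one at the saddle point. The forecaster thought that C5-C1 would stay long, since it would have to join two substituted carbons.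

Then the height. The forecaster pictured the amide group as pulling electron density from the alkene and expected the chlorine to act as a weak donor. It expected an ordinary barrier for such a pairing. It reasoned that the chlorine next to the forming C5-C1 contact would push the barrier up. The exo approach was expected to add to the cost as well.

Finally the position. The forecaster judged that the saddle point would still look like two separate molecules.

That is the forecast. I move on to the calculation and take the geometry before anything else. The reacting atoms form a ring of six atoms at the transition state, which is exo, with the amide carbonyl group s-cis to the reacting C1-C3 double bond. I check that it is a proper saddle point: the optimised structure has a single imaginary frequency of 501i cm-1. I also note how the path is built: the path runs in one stage.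

The methylene contact is my next question. The optimised saddle point shows a C7-C3 distance of 2.10 Å at the transition state. On this length, the forecast of 2.12 Å for C7-C3 is 0.02 Å longer than the calculated value and counts as a hit.

Next the contact between the two substituted carbons. Here I find a C5-C1 distance of 2.47 Å. The forecast of 2.52 Å for C5-C1 is 0.05 Å longer than the calculated value and counts as a hit.

How far have the bonds come? I need a definition for that: by bond order is meant the Wiberg bond order in the IAO basis, at B3LYP-D3(BJ)/def2-SVP. With that fixed, C7-C3 has covered 44% of the way to its product bond order at the transition state. For the other contact, C5-C1 has covered 28% of the way to its product bond order. Across the pair, the two forming bonds have made 36% of their change in bond order on average. As to where the saddle point lies on the path, the blind forecast that the transition state would be early holds: the saddle point is early.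

Now the energies. I fix the convention once: unless something else is named, an energy here is an enthalpy at ωB97M-V/def2-TZVP on geometries from B3LYP-D3(BJ)/def2-SVP in the gas phase, and a barrier is counted from the separated molecules. I want to see what the climb is made of. In the computed split, the 24.1 kcal/mol of electronic energy to distort partner A, the 9.9 kcal/mol of electronic energy to distort partner B and the electronic interaction energy of -15.7 kcal/mol between them add up to the barrier of 18.3 kcal/mol in electronic energy above the separated molecules at B3LYP-D3(BJ)/def2-SVP in the gas phase.

The surroundings are a quick check. In the calculation, going from the gas phase to the SMD (solvation model based on density) continuum model of acetonitrile at B3LYP-D3(BJ)/def2-SVP, in electronic energy, moves the barrier, counted from the separated molecules, by 0.3 kcal/mol, which counts as about the same.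

What lies at the far end? The ring closure comes with a -42.4 kcal/mol reaction energy in enthalpy between the separate, relaxed molecules of the two sides at ωB97M-V/def2-TZVP//B3LYP-D3(BJ)/def2-SVP in the gas phase.

The last question is the barrier itself. The saddle point stands at a barrier in enthalpy above the separated molecules at ωB97M-V/def2-TZVP//B3LYP-D3(BJ)/def2-SVP in the gas phase that comes to 26.6 kcal/mol. Concerning the height, the blind forecast of 22.5 kcal/mol for the barrier in enthalpy above the separated molecules at ωB97M-V/def2-TZVP//B3LYP-D3(BJ)/def2-SVP in the gas phase lies 4.1 kcal/mol under the calculated value.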